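Which groups sit on the reacting atoms, and what can be said before any energy is known? The drawing comes first: `C[C:2]1=[N+:1]([O-:3])CCC1.CO/[CH:5]=[CH:4]/C>>CO[C@@H:5]1[O:3][N:1]2CCC[C@:2]2(C)[C@H:4]1C`. C2 carries a methyl group and shares a five-membered ring with N1, which bears O3 and a formal positive charge, while O3 bears a formal negative charge. On the other partner, C5 carries the methoxy group and C4 carries a methyl group. As drawn, from left to right, this step is a 1,3-dipolar cycloaddition of a nitrone to an alkene. C2-C4 and O3-C5 are the new bonds. C2-N1 drops to a single bond, and C4-C5 drops to a single bond. O3, N1, C2, C4 and C5 make up the new five-membered ring.

What could be inferred from this alone? The forecaster reasoned that the new quaternary center at C2 would raise the barrier a little. The forecaster reasoned that trading the carbon-carbon pi bond and the nitrone pi system for two sigma bonds should release much energy. It reasoned that the quaternary center and the lost conjugation of the methoxy group should temper that release.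

How high is the climb, and measured how? That needs a convention: unless something else is named, an energy here is an electronic energy at ωB97M-V/def2-TZVP on geometries from B3LYP-D3(BJ)/def2-SVP in the gas phase and a barrier is counted from the separated molecules. This step's numbers are for its exo transition state, which lies above the endo one. Endo and exo go by the alkene's methyl group here, and not by its ether group. The calculation finds a 17.0 kcal/mol barrier at ωB97M-V/def2-TZVP//B3LYP-D3(BJ)/def2-SVP in the gas phase, in electronic energy, above the separated molecules. The blind forecast of 14.0 kcal/mol for the barrier in electronic energy above the separated molecules at ωB97M-V/def2-TZVP//B3LYP-D3(BJ)/def2-SVP in the gas phase lies 3.0 kcal/mol under the calculated value.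

Is the electronic number enough? Zero-point energy is the vibrational energy that a molecule keeps even in its lowest state. Including that term brings an 18.5 kcal/mol barrier at ωB97M-V/def2-TZVP//B3LYP-D3(BJ)/def2-SVP in the gas phase, in electronic energy with zero-point energy, above the separated molecules. What of the enthalpy? For that quantity the saddle point shows a 17.7 kcal/mol barrier at ωB97M-V/def2-TZVP//B3LYP-D3(BJ)/def2-SVP in the gas phase, in enthalpy, above the separated molecules. Free energy is the next thing to ask about, and the harmonic treatment yields a 32.3 kcal/mol barrier at ωB97M-V/def2-TZVP//B3LYP-D3(BJ)/def2-SVP in the gas phase, in free energy (harmonic, 1 atm), above the separated molecules. Does the handling of the low modes matter? Their treatment yields a 32.6 kcal/mol barrier at ωB97M-V/def2-TZVP//B3LYP-D3(BJ)/def2-SVP in the gas phase, in free energy (low modes after Grimme, 1 atm), above the separated molecules. And the standard state? The harmonic count now comes to a 30.4 kcal/mol barrier at ωB97M-V/def2-TZVP//B3LYP-D3(BJ)/def2-SVP in the gas phase, in free energy (harmonic, 1 M), above the separated molecules. Its counterpart for the low modes is a 30.8 kcal/mol barrier at ωB97M-V/def2-TZVP//B3LYP-D3(BJ)/def2-SVP in the gas phase, in free energy (low modes after Grimme, 1 M), above the separated molecules.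

All of these count from the separated molecules. What happens if the count starts at the complex instead? That zero gives a 24.1 kcal/mol barrier at ωB97M-V/def2-TZVP//B3LYP-D3(BJ)/def2-SVP in the gas phase, in electronic energy, above the complex of the two partners. The free-energy count from there comes to a 27.1 kcal/mol barrier at ωB97M-V/def2-TZVP//B3LYP-D3(BJ)/def2-SVP in the gas phase, in free energy (low modes after Grimme, 1 atm), above the complex of the two partners. How far apart do the two zeros lie? Counted from the complex of the two partners the barrier in electronic energy at B3LYP-D3(BJ)/def2-SVP in the gas phase is 9.5 kcal/mol higher than counted from the separated molecules. One caution: in a basis of this size each partner borrows the other's basis functions once the two are close, which lowers the complex and the transition state by a few kcal/mol against the separated molecules (basis-set superposition).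

Where does the step lead? The step has a reaction energy of -33.0 kcal/mol at ωB97M-V/def2-TZVP//B3LYP-D3(BJ)/def2-SVP in the gas phase, in electronic energy, between the separate, relaxed molecules of the two sides. On the energy of the whole step, the blind forecast of -24.0 kcal/mol for the reaction energy in electronic energy between the separate, relaxed molecules of the two sides at ωB97M-V/def2-TZVP//B3LYP-D3(BJ)/def2-SVP in the gas phase lies 9.0 kcal/mol over the calculated value. The path has a reaction energy of -25.9 kcal/mol at ωB97M-V/def2-TZVP//B3LYP-D3(BJ)/def2-SVP in the gas phase, in electronic energy, between the minima at the two ends of the path. The path also has a reaction energy of -17.8 kcal/mol at B3LYP-D3(BJ)/def2-SVP in the gas phase, in electronic energy, between the minima at the two ends of the path.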